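Which bonds must you make and break in `C[C:1](C)([OH:9])[C:8]1(C)C[O:6]1>>C[C:1]1(C)[O:6]C[C:8]1(C)[OH:9]`? C8-O9 and C1-O6 form, C8-O6 and C1-O9 break. Two carbon-oxygen bonds form and two carbon-oxygen bonds break: this pattern the step shares with the other members of its class, steps that start from one molecule, all from two public data sets, all recomputed alike. Membership goes by the changing bonds and by which of them share an atom, not by what else the molecule bears; the largest member has 9 non-hydrogen atoms. What are you looking at on the left? An epoxide: a three-membered ring of C8, O6 and an unlabelled methylene carbon. C8 carries a methyl group as well, and its fourth bond goes to C1. And C1? It is the carbinol carbon of a tertiary alcohol, with two methyl groups and the hydroxyl oxygen O9 on it. So the two reacting carbons are directly bonded, each with one oxygen: O6 on C8, O9 on C1. O6 is a ring oxygen with two carbons on it, and O9 has one carbon and one hydrogen. What do you get on the right? An oxetane, a new four-membered ring of C1, O6, the methylene carbon and C8. C1 now bears the two methyl groups and O6; C8 bears a methyl group and the hydroxyl oxygen O9. And between the two ends? At the saddle point the reacting atoms form a ring of four atoms. Gas phase, electronic energies, barriers from the minimum at the reactant end of the path; the geometries come from B3LYP-D3(BJ)/def2-SVP. This step's barrier is 69.6 kcal/mol at B3LYP-D3(BJ)/def2-SVP and 72.6 kcal/mol at ωB97M-V/def2-TZVP: it moves by +3.0 kcal/mol. Of its class 127 steps are computed alike: for them that move has a median of +3.4 kcal/mol, and eight of ten lie between +0.9 kcal/mol and +5.3 kcal/mol: this step lies inside that span. For a next step of this class computed alike, add the class's median to its barrier at B3LYP-D3(BJ)/def2-SVP and allow 2.5 kcal/mol either way for the barrier at ωB97M-V/def2-TZVP: it held in eight of ten or more of these steps. Left as it stands, this step's 69.6 kcal/mol at B3LYP-D3(BJ)/def2-SVP lies 3.0 kcal/mol from its barrier at ωB97M-V/def2-TZVP; once the median is added the distance is 0.4 kcal/mol (the sum: 73.0 kcal/mol): within the allowance. This step belongs to the 127 steps counted.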